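`C#C[C-:2]1C[NH+:6]1[CH3:8]`

Two bonds carry this step: C8-N6 breaks and C8-C2 forms. Let us put the labelled reaction on the board, `C#C[C-:2]1C[NH+:6]1[CH3:8]>>C#C[C@:2]1([CH3:8])C[NH:6]1`, and read it slowly.

In the reactant `C#C[C-:2]1C[NH+:6]1[CH3:8]` we have a three-membered ring made of C2, a methylene carbon and N6. As drawn, C2 bears a formal negative charge and an ethynyl group. N6 bears a formal positive charge, one hydrogen and the methyl carbon C8. C2 and N6 are direct neighbours in the ring, so the methyl group changes its partner from one ring atom to the adjacent one. The three reacting atoms, C2, N6 and C8, then form a three-membered ring of their own at the transition state. In the product `C#C[C@:2]1([CH3:8])C[NH:6]1` both formal charges are gone, C2 is a quaternary carbon with methyl and ethynyl on it, and N6 keeps its hydrogen.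

What do we want to know? How far is C8 from each of its two partners at the saddle point? What share of its change has each bond made there? And where does the charge drawn on C2 and N6 sit?

Distances come before anything else. For reference, the calculation gives a C8-N6 distance of 1.47 Å in the reactant as the data set optimised it, and it gives a C8-C2 distance of 1.52 Å in the product as the data set optimised it. At the saddle point we find lengths of 1.90 Å for C8-N6 and 2.05 Å for C8-C2 at the transition state.

Before we talk of bond orders, a word on terms: by bond order is meant the Wiberg bond order in the IAO basis, by charge the IAO charge, at B3LYP-D3(BJ)/def2-SVP on the data set's geometries. With that, the calculation gives a bond order of 0.53 for C8-N6 at the transition state and a bond order of 0.42 for C8-C2. On the share of each: C8-N6 has made 46% of its change in bond order, and C8-C2 has made 41% of its change in bond order. Averaged, the two forming and breaking bonds have made 44% of their change in bond order on average. On the question of which side it looks like, the saddle point is central.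

Now the charges, which the drawn formal charges made us ask about. For the carbanion carbon the calculation gives C2 with a charge of -0.27 e in the reactant as the data set optimised it and then C2 with a charge of -0.12 e at the transition state. For the nitrogen it gives N6 with a charge of -0.10 e in the reactant as the data set optimised it and then N6 with a charge of -0.33 e at the transition state. For the methyl carbon it gives C8 with a charge of -0.28 e in the reactant as the data set optimised it and then C8 with a charge of -0.28 e at the transition state.

Only now do we ask how high the barrier is, and for that we fix our convention: unless something else is named, an energy here is an electronic energy at B97-D3/def2-mSVP in the gas phase, and a barrier is counted from the reactant as the data set optimised it. Bond orders, charges and any energy named at B3LYP-D3(BJ)/def2-SVP are ours, on the geometries of the data set of Grambow, Pattanaik and Green; the energies at B97-D3/def2-mSVP are that set's own; it checked that the motion of the imaginary mode fits the bonds that change, and it reports no path followed down from the saddle point. The data set lists this step in the opposite direction: the side told here as the reactant is the one that it lists as the product, and the barrier told here is counted from the data set's own energies of the saddle point and of that side. For the climb, the calculation gives a barrier in electronic energy at B97-D3/def2-mSVP in the gas phase (above the reactant as the data set optimised it) that comes to 44.1 kcal/mol. How do the two sides compare? The calculation gives a -46.5 kcal/mol reaction energy in electronic energy at B97-D3/def2-mSVP in the gas phase (between the two sides as the data set optimised them). And for the way back, with the methyl group returned to N6, it gives a 90.5 kcal/mol reverse barrier in electronic energy at B97-D3/def2-mSVP in the gas phase (above the product as the data set optimised it).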